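Of the four paths on which `CO/[CH:6]=[CH:2]/[CH:1]=[CH:9]/C` can add to `O=C/[CH:8]=[CH:3]/Cl`, which has the smallest barrier, and what sets their transition states apart?

Start from the structures. The diene ends are C9, which bears the methyl group, and C6, which bears the methoxy group. The alkene carbons are C8, which bears the formyl group, and C3, which bears chlorine. Each diene end can meet either alkene carbon, so two pairings are open, and each pairing goes by two names, exo and endo.

The first pairing joins C9 to C8 and C6 to C3. C9-C8 and C6-C3 form, C1-C2 rises to a double bond, and C9-C1, C2-C6 and C8-C3 each drop to a single bond. Path 2, the exo path, leads to `CO[C@H]1C=C[C@@H](C)[C@H](C=O)[C@H]1Cl`, and path 1, the endo path, leads to `CO[C@H]1C=C[C@@H](C)[C@@H](C=O)[C@@H]1Cl`.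

The second pairing joins C9 to C3 and C6 to C8. C9-C3 and C6-C8 form, C1-C2 rises to a double bond, and C9-C1, C2-C6 and C3-C8 each drop to a single bond. Path 3, the endo path, leads to `CO[C@@H]1C=C[C@H](C)[C@@H](Cl)[C@@H]1C=O`, and path 4, the exo path, leads to `CO[C@H]1C=C[C@@H](C)[C@@H](Cl)[C@@H]1C=O`. On all four paths the reacting atoms form a ring of six atoms at the transition state, and the formyl group is s-cis to the reacting C8-C3 double bond.

By bond order is meant the Wiberg bond order in the IAO basis, by charge the IAO charge, at B3LYP-D3(BJ)/def2-SVP. How far have the new bonds come at each saddle point? Beginning with the exo path that joins C9 to C8, on average the two forming bonds stand at 37% of their change in bond order at the transition state of path 2. For the endo path that joins C9 to C3, on average the two forming bonds stand at 34% of their change in bond order at the transition state of path 3. For the endo path that joins C9 to C8, on average the two forming bonds stand at 39% of their change in bond order at the transition state of path 1. Finally, for the exo path that joins C9 to C3, on average the two forming bonds stand at 34% of their change in bond order at the transition state of path 4.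

What charge does C8, the carbon with the formyl group, carry at each saddle point? The optimised structures have C8 with a charge of -0.22 e at the transition state of path 2 and C8 with a charge of -0.24 e at the transition state of path 3. The other two structures have C8 with a charge of -0.19 e at the transition state of path 1 and C8 with a charge of -0.25 e at the transition state of path 4.

Now the barriers. Unless something else is named, an energy here is an electronic energy at ωB97M-V/def2-TZVP on geometries from B3LYP-D3(BJ)/def2-SVP in the gas phase, and a barrier is counted from the separated molecules. In rising order of the barrier in electronic energy above the separated molecules at ωB97M-V/def2-TZVP//B3LYP-D3(BJ)/def2-SVP in the gas phase: path 3, 14.9 kcal/mol, and path 4, 15.8 kcal/mol, about the same; path 1, 18.0 kcal/mol, and path 2, 18.9 kcal/mol, about the same. For the two paths that join C9 to C3, the barrier in electronic energy above the separated molecules at ωB97M-V/def2-TZVP//B3LYP-D3(BJ)/def2-SVP in the gas phase of path 4 and that of path 3 lie 0.9 kcal/mol apart, which counts as about the same. Path 3 and path 4 lie too close to name a winner. Setting the two endo paths side by side, the barrier in electronic energy above the separated molecules at ωB97M-V/def2-TZVP//B3LYP-D3(BJ)/def2-SVP in the gas phase of path 3 lies 3.1 kcal/mol below that of path 1. The series as a whole spans a range of 4.0 kcal/mol between the lowest and the highest value of the barrier in electronic energy above the separated molecules at ωB97M-V/def2-TZVP//B3LYP-D3(BJ)/def2-SVP in the gas phase in the series.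

What of the energy between the two sides of each reaction? In rising order of the reaction energy in electronic energy between the separate, relaxed molecules of the two sides at ωB97M-V/def2-TZVP//B3LYP-D3(BJ)/def2-SVP in the gas phase: path 3, -41.4 kcal/mol; path 1, -39.8 kcal/mol, and path 4, -39.7 kcal/mol, and path 2, -39.4 kcal/mol, about the same.

How evenly do the two new bonds grow on each path? In rising order of the synchronicity at the transition state: path 3, 0.54, and path 4, 0.58, about the same; path 2, 0.82, and path 1, 0.85, about the same. Which bond has come further where C9 meets C3? C9-C3 is further along than C6-C8 at the transition state of path 3, and C9-C3 is further along than C6-C8 at the transition state of path 4. Where do the saddle points stand along the paths? The transition state is early in all four paths.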